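`CC[C:7](C(=O)OC)=[N+:8]=[N-:6].N#C[C:3](C#N)=[CH2:9]>>CC[C@@:7]1(C(=O)OC)[N:8]=[N:6][C:3](C#N)(C#N)[CH2:9]1`

`C=C[C:7](C(=O)OC)=[N+:8]=[N-:6].N#C[C:3](C#N)=[CH2:9]>>C=C[C@@:7]1(C(=O)OC)[N:8]=[N:6][C:3](C#N)(C#N)[CH2:9]1`

One class holds both reactions shown: taken from left to right as drawn, either one is a 1,3-dipolar cycloaddition of a diazo compound to an alkene.

The ethyl member and the vinyl member share their alkene: a methylene carbon, C9, double-bonded to C3, and C3 carries two cyano groups. They also share the core of the diazo compound on the left-hand side, a chain of C7, N8 and N6. C7 is double-bonded to N8, N8 is double-bonded to N6, N8 has a formal positive charge and N6 a formal negative one. C7 carries a methyl ester group. The left-hand side of each reaction is therefore two separate molecules.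

The right-hand side is one molecule with a ring of five atoms, running C7, N8, N6, C3, C9 and back to C7. Neither formal charge remains there. Two bonds form, C7-C9 and N6-C3. C7-N8 drops to a single bond, and C9-C3 drops to a single bond.

One group separates the two members, and it sits on C7. In the ethyl member C7 carries an ethyl group, two carbons joined by a single bond. In the vinyl member C7 carries a vinyl group, two carbons joined by a double bond. C7 is one of the atoms whose bonds change, and the group stands directly on it on the left-hand side. On the right-hand side the group stands on that same ring carbon, outside the ring, beside the ester group.

Right-hand side less left-hand side, taken between the separate, relaxed molecules of the two sides: that is either member's reaction energy; neither kind of energy has structures of its own: structures and harmonic frequencies are those of B3LYP-D3(BJ)/def2-SVP; neither the level nor the medium changes: each number is a reaction energy at B3LYP-D3(BJ)/def2-SVP in the gas phase; two reaction energies within 1.0 kcal/mol of each other are too close to call; otherwise the more negative one is named as the lower; each free energy is that of ideal gases at 1 atm and 298.15 K; both reactions join two molecules into one; the entropy lost with the free motion of two molecules enters only the free energy, with a plus sign.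

In electronic energy the ethyl member shows a reaction energy of -17.9 kcal/mol, the vinyl member one of -10.7 kcal/mol; the two differ by 7.2 kcal/mol, with the ethyl member the lower.

The ethyl member has a reaction energy of -1.0 kcal/mol in free energy, the vinyl member one of 4.9 kcal/mol; the difference comes to 5.9 kcal/mol, and the lower value belongs to the ethyl member.

The difference, the vinyl member's reaction energy less the ethyl member's, is what a formal exchange would cost or give: the vinyl member's reaction forwards together with the ethyl member's backwards.

On going from electronic energy to free energy the reaction energy of the ethyl member shifts by +16.9 kcal/mol, the one of the vinyl member by +15.6 kcal/mol; with its sign, the difference is +7.2 kcal/mol before and +5.9 kcal/mol after the change, 1.3 kcal/mol apart.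

In this class, where 132 pairs of 150 reactions are counted, signs aside, the median is 17.9 kcal/mol for a reaction energy's shift and 0.4 kcal/mol for a difference's change, and 0.8 kcal/mol bounds the change in eight pairs out of ten; of 92 pairs with a lower member in electronic energy, that member is still the lower in free energy in 81, the other one in none, and the call is too close in 11; this pair was itself counted.

For one more pair from the class, estimate the difference in free energy by the one in electronic energy; eight times out of ten the two lie within 0.8 kcal/mol; the ranking is kept in 81 of 92 ranked pairs; the 0.4 kcal/mol of a difference compares with 17.9 kcal/mol for a reaction energy on its own: at least double; the accuracy of the harmonic treatment is not what these counts test.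

This pair's own difference changes by 1.3 kcal/mol between the two settings, outside the rule's 0.8 kcal/mol; and the ethyl member keeps the lower reaction energy from electronic energy to free energy.

How often such an estimate holds was counted on some computed cases of the class; for further cases it may hold less often.

With the geometries unchanged, a better level, ωB97M-V/def2-TZVP, gives electronic reaction energies of -25.0 kcal/mol for the ethyl member and -18.7 kcal/mol for the vinyl member. In free energy that makes -3.1 kcal/mol for the vinyl member, so the sign there depends on the level.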